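`O=[N+]([O-])c1ccc([S@:8](=O)[O:3][CH2:7][C:6]#[CH:1])cc1`

C1-S8 has to form and C7-O3 has to break in the reaction `O=[N+]([O-])c1ccc([S@:8](=O)[O:3][CH2:7][C:6]#[CH:1])cc1>>O=[N+]([O-])c1ccc([S@@:8](=O)([CH:1]=[C:6]=[CH2:7])=[O:3])cc1`. The step drawn here, read from left to right, is a [2,3] rearrangement of a propargyl sulfinate to an allenyl sulfone.

What is the reactant? It is a sulfinate ester. S8 carries one oxygen drawn double, the single-bonded O3 and a benzene ring with a nitro group para to the sulfur. O3 is bonded to the methylene carbon C7, C7 is bonded to C6, and a triple bond joins C6 to C1, which carries one hydrogen.

What is the product? It is a sulfone with an allene chain on sulfur. S8 carries two oxygens drawn double, the benzene ring and C1. The chain runs from C1, with its one hydrogen, through C6 to the methylene end C7.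

Which other drawn bonds differ between the two sides? O3-S8 rises to a double bond. C6-C7 rises to a double bond. C1-C6 is drawn triple in the reactant and double in the product.

Where does the new bond stand relative to the broken one? C1 and C7 are the two opposite ends of the three-carbon chain. S8 has three bonded neighbours in the reactant and four in the product, the fourth being C1.

What do the reacting atoms form at the saddle point? S8, O3, C7, C6 and C1 form a ring of five atoms there.

Each barrier stands above the reactant at its lowest located minimum; nothing was optimised in a solvent model: the gas-phase geometries are kept, and the energy in such a model is computed on them as they are; every barrier here is an electronic energy at B3LYP-D3(BJ)/def2-SVP. This step's barrier stands at 33.2 kcal/mol in the gas phase and at 31.4 kcal/mol in a conductor-like polarizable continuum model of acetonitrile: a change of -1.8 kcal/mol. Across the 79 steps counted in this class, the barrier shifts by a median of -1.9 kcal/mol, in eight of ten steps by -3.1 kcal/mol to -1.3 kcal/mol; this step is one of the counted; it lies within that span. As for a further step of this class, its barrier in the gas phase less 1.9 kcal/mol stands for the one in the conductor-like model of acetonitrile; the margin that goes with the estimate is 1.2 kcal/mol, the span's greatest distance from the median; the margin speaks of the shift alone and leaves open whether the continuum model is right; the margin of this class is larger than half of its median shift (1.2 kcal/mol against 1.9 kcal/mol): in eight of ten counted steps the barrier shifts the same way, by -3.1 kcal/mol at one end and -1.3 kcal/mol at the other. Taking this step as the case, 33.2 kcal/mol less 1.9 kcal/mol is 31.3 kcal/mol; computed in the conductor-like model of acetonitrile, the barrier is 31.4 kcal/mol; the gap, 0.1 kcal/mol, lies inside the margin; the barrier in the gas phase, left as it is, lies 1.8 kcal/mol from the value computed in the conductor-like model of acetonitrile.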